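I start with the bonds, on this step: `[Rh+2:6]<-1<-2<-3<-4(<-[n:2]5c(-c6[cH:4]cccc6)cc(c(C#N)c5SCC(=O)N)-c5ccc(cc5)C)([O:1]C(=[O:3])C(C)(C)C)<-[cH]5[cH]4[cH]1[cH-]3[cH]52>>[Rh+2:6]<-1<-2<-3<-4<-5([c:4]6c(-c7cc(-c8ccc(C)cc8)c(C#N)c([n:2]75)SCC(=O)N)cccc6)(<-[O:1]=C(C(C)(C)C)[OH:3])<-[cH]5[cH]4[cH]1[cH]2[cH-]53` As drawn, Rh6-C4 and H4-O3 form, and C4-H4 breaks. What happens here is a carbon-hydrogen cleavage at rhodium in which a bound carboxylate takes the hydrogen. I note where my figures come from. Behind structures and energies stands a neural network potential named OrbMol v2. Now I read the metal. Arrows in the drawing mark ligand atoms that lend electrons to the metal, and arrows from neighbouring carbons stand together for one side-on hold. The ligands on Rh6 at the start include cyclopentadienyl and pivalate. O1 sits on Rh6, and O3 is the carbonyl oxygen of that arm. N2 sits on Rh6 too, inside a pyridine ring that carries a cyano group, a thioether arm ending in an amide, and a methylphenyl ring. C4 belongs to the aryl ring on the carbon beside N2. At the start C4 touches Rh6, a contact that is not drawn. The whole is a cation with one charge, treated without a counterion. The new bond closes a five-membered ring of Rh6, N2, two carbons and C4.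

The forecaster had a note on the starting form, the drawing and the kind of step, and no number, and it took the metal for a cationic, electrophilic rhodium centre, left hungry for the carbon-hydrogen bond by a plain cyclopentadienyl ring. It saw O3 as a strong internal base, helped by the tert-butyl group, and reasoned that with C4 already touching Rh6 the costs of losing a ligand and bringing up the arene were paid, leaving only the proton shift and a modest barrier. It thought the thioether arm beside the pyridine nitrogen added a little strain, partly present in the start already, while the cyano group helped a little by making the metal more electrophilic. It placed the saddle late in carbon-metal bonding and about midway in proton transfer. For the end it weighed a strong rhodium-aryl bond, a five-membered metallacycle and a strong oxygen-hydrogen bond against the lost anionic carboxylate, ring strain and crowding, and it looked for a slight release of energy overall.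

Now the calculation. OrbMol v2 aims to copy ωB97M-V/def2-TZVPD, and a small network taught at that level on similar steps corrected its electronic energies. Zero-point energy is missing from the electronic energies, while a hydrogen moves in this step. Barriers count from the starting minimum, as gas-phase electronic energy. I get an activation barrier of 5.1 kcal/mol. A single starting conformer lies behind the barrier. The barrier starts from the form with one free carboxylate arm, not from the chelate. The forecast of 11.0 kcal/mol for the barrier proved 5.9 kcal/mol too high. The step ends 14.2 kcal/mol below its start. For the end minus the start the forecast was -3.0 kcal/mol, 11.2 kcal/mol too high. I also note a barrier of 19.3 kcal/mol for the way back. Then I turn to the geometry. Rh6-C4 moves from 2.51 Å in the starting form to 2.21 Å at the top of the barrier and to 2.02 Å in the final form. For Rh6-C4 in the transition state the guess came to 2.19 Å, 0.02 Å too short. C4-H4 moves from 1.09 Å in the starting form to 1.28 Å at the top of the barrier. For C4-H4 in the transition structure the guess came to 1.35 Å, 0.07 Å too long. H4-O3 passes from 1.39 Å at the top of the barrier to 0.98 Å in the final form. The angle C4-H4-O3 is 164° at the top of the barrier. I check the other ligands. Rh6-O1 goes from 2.03 Å in the starting form to 2.07 Å at the top of the barrier and to 2.14 Å in the final form. Rh6-N2 runs from 2.10 Å through 2.11 Å at the top of the barrier to 2.11 Å. Last, the angles at the metal: at the top of the barrier the angle O1-Rh6-C4 comes to 101°, and the angle N2-Rh6-C4 goes from 78° at the top of the barrier to 79° in the final form.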